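`CC(=O)[N-:1]/[N+:6](C)=[N:2]/C.c1cncc([C:3]#[CH:4])c1`

Which bonds have to be made and which broken at N1, N2, C3 and C4 in `CC(=O)[N-:1]/[N+:6](C)=[N:2]/C.c1cncc([C:3]#[CH:4])c1>>CC(=O)[N:1]1[N:6](C)[N:2](C)[C:3](c2cccnc2)=[CH:4]1`?

As drawn, from left to right, this step is a 1,3-dipolar cycloaddition of an azimine to an alkyne.

Two bonds form, N2-C3 and N1-C4. The drawing shows none that breaks outright. Two multiple bonds are spent instead: N2-N6 drops to a single bond, and C3-C4 drops from a triple to a double bond.

What does the azimine bring to this? It is an open chain of three nitrogens, with N6 in the middle. N1 carries the negative formal charge and an acetyl group. N6 carries the positive formal charge and a methyl group. N2 carries a further methyl group.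

And the alkyne? It is a terminal one. C3 is attached to a pyridine ring, at a position meta to the ring nitrogen, and C4 carries the hydrogen.

Which end of the alkyne meets which end of the azimine? The pyridine-bearing C3 is joined to the methyl-bearing N2. The hydrogen-bearing C4 is joined to the acetyl-bearing N1.

What stands on the product side? Two molecules have become one, and it has a five-membered ring. Around that ring run N1, N6, N2, C3 and C4. The formal charges of the azimine are gone, and the product is drawn neutral.

The class is one in which two molecules become one; a reaction energy here is the product side's energy less the reactant side's, taken between the separate, relaxed molecules of the two sides; geometries, harmonic frequencies and energies are all computed at B3LYP-D3(BJ)/def2-SVP in the gas phase. For this step the calculation gives a reaction energy of -68.9 kcal/mol in electronic energy and of -64.7 kcal/mol with zero-point energy: its correction is +4.2 kcal/mol. Every vibration keeps some energy even at absolute zero, its zero-point energy; two molecules end as one, so free motion has turned into further vibrations, and the product side holds more zero-point energy. Across all classes, over 22,029 computed steps in which two molecules become one (none larger than 28 non-hydrogen atoms), +4.5 kcal/mol is the median correction, and from +3.4 kcal/mol to +5.6 kcal/mol lie four in five; for a similar step of a class not counted here: add 4.5 kcal/mol to its electronic reaction energy; margin 1.1 kcal/mol. That margin comes from the classes counted, most of them cycloadditions, and holds less often outside them. In this one class 413 steps are counted: median correction +4.1 kcal/mol, four fifths of them between +3.6 kcal/mol and +4.5 kcal/mol; this step's own correction lies inside that range. To estimate the reaction energy with zero-point energy of a further step of this class, add 4.1 kcal/mol to its electronic reaction energy and allow 0.5 kcal/mol, as far as that range reaches from the median; a margin here is on the correction alone, not on the reaction energy's own accuracy. Worked on this step, the rule by the count of molecules gives -64.4 kcal/mol; computed: -64.7 kcal/mol; 0.3 kcal/mol apart, inside the count's margin of 1.1 kcal/mol. The class's rule on this step: -68.9 kcal/mol plus 4.1 kcal/mol gives -64.8 kcal/mol, 0.1 kcal/mol from the computed -64.7 kcal/mol, inside the class's margin of 0.5 kcal/mol; of the two the class's rule lands nearer. On the same geometries the more reliable ωB97M-V/def2-TZVP gives this step an electronic reaction energy of -66.6 kcal/mol.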